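`c1ccc([N+:3](=[CH2:6])[O-:5])cc1.Brc1ccc([C:9]#[CH:1])cc1`

How far does the barrier of this step differ from one level of theory to another?

Look at the ring of atoms in which the bonds change. At the saddle point it has five atoms, C6, N3, O5, C9 and C1, and they come from these two molecules: `c1ccc([N+:3](=[CH2:6])[O-:5])cc1.Brc1ccc([C:9]#[CH:1])cc1>>Brc1ccc([C:9]2=[CH:1][CH2:6][N:3](c3ccccc3)[O:5]2)cc1`. The step drawn here, read from left to right, is a 1,3-dipolar cycloaddition of a nitrone to an alkyne.

Read the left side slowly. In the first molecule, N3 carries the phenyl ring and a formal positive charge, a double bond joins it to the methylene carbon C6, and O5 on N3 carries a formal negative charge. In the second molecule, a triple bond joins C1, which keeps its hydrogen, to C9, which bears the bromophenyl group. C6-C1 forms at one end and O5-C9 forms at the other. C6-N3 drops to a single bond, and C1-C9 is drawn double on the right. The product is drawn as a five-membered ring in which N3 and O5 are neighbours.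

The saddle point and the minima on both sides were optimised at B3LYP-D3(BJ)/def2-SVP, and every other level in this answer is a single point on those geometries. Two questions are open. What barrier does each level give? And how far does each stand from the number at the geometry's own level?

For the energies below, unless the sentence names something else, read every energy as electronic energy at B3LYP-D3(BJ)/def2-SVP in the gas phase and every barrier as measured from the separated molecules. The geometry's own level gives the step a barrier of 3.5 kcal/mol in electronic energy above the separated molecules at B3LYP-D3(BJ)/def2-SVP in the gas phase. The first single point gives it a barrier of 7.5 kcal/mol in electronic energy above the separated molecules at B3LYP-D3(BJ)/def2-TZVP//B3LYP-D3(BJ)/def2-SVP in the gas phase. The step then has a barrier of 5.8 kcal/mol in electronic energy above the separated molecules at PBE0-D3(BJ)/def2-TZVP//B3LYP-D3(BJ)/def2-SVP in the gas phase. The following pair of levels opens with a barrier of 6.1 kcal/mol in electronic energy above the separated molecules at M06-2X/6-31G(d)//B3LYP-D3(BJ)/def2-SVP in the gas phase. That pair closes with a barrier of 10.0 kcal/mol in electronic energy above the separated molecules at M06-2X/def2-TZVP//B3LYP-D3(BJ)/def2-SVP in the gas phase. The final level in our list gives a barrier of 6.6 kcal/mol in electronic energy above the separated molecules at ωB97X-D/def2-SVP//B3LYP-D3(BJ)/def2-SVP in the gas phase.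

Now look at the product side, in the same order of levels. The geometry's own level gives the step a reaction energy of -55.6 kcal/mol in electronic energy between the separate, relaxed molecules of the two sides at B3LYP-D3(BJ)/def2-SVP in the gas phase. The first single point gives a reaction energy of -47.1 kcal/mol in electronic energy between the separate, relaxed molecules of the two sides at B3LYP-D3(BJ)/def2-TZVP//B3LYP-D3(BJ)/def2-SVP in the gas phase. After it comes a reaction energy of -56.9 kcal/mol in electronic energy between the separate, relaxed molecules of the two sides at PBE0-D3(BJ)/def2-TZVP//B3LYP-D3(BJ)/def2-SVP in the gas phase. The following pair opens with a reaction energy of -59.4 kcal/mol in electronic energy between the separate, relaxed molecules of the two sides at M06-2X/6-31G(d)//B3LYP-D3(BJ)/def2-SVP in the gas phase. That pair closes with a reaction energy of -52.4 kcal/mol in electronic energy between the separate, relaxed molecules of the two sides at M06-2X/def2-TZVP//B3LYP-D3(BJ)/def2-SVP in the gas phase. The list ends with a reaction energy of -60.8 kcal/mol in electronic energy between the separate, relaxed molecules of the two sides at ωB97X-D/def2-SVP//B3LYP-D3(BJ)/def2-SVP in the gas phase.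

That leaves your question itself: how far does each barrier stand from the geometry's own number? Begin at the top of the list: in electronic energy in the gas phase, the change from B3LYP-D3(BJ)/def2-SVP to B3LYP-D3(BJ)/def2-TZVP//B3LYP-D3(BJ)/def2-SVP raises the barrier, counted from the separated molecules, by 4.0 kcal/mol. For the level after it, in electronic energy in the gas phase, the change from B3LYP-D3(BJ)/def2-SVP to PBE0-D3(BJ)/def2-TZVP//B3LYP-D3(BJ)/def2-SVP raises the barrier, counted from the separated molecules, by 2.3 kcal/mol. Turning to the pair, in electronic energy in the gas phase, the change from B3LYP-D3(BJ)/def2-SVP to M06-2X/6-31G(d)//B3LYP-D3(BJ)/def2-SVP raises the barrier, counted from the separated molecules, by 2.6 kcal/mol. For its partner, in electronic energy in the gas phase, the change from B3LYP-D3(BJ)/def2-SVP to M06-2X/def2-TZVP//B3LYP-D3(BJ)/def2-SVP raises the barrier, counted from the separated molecules, by 6.5 kcal/mol. Finally, in electronic energy in the gas phase, the change from B3LYP-D3(BJ)/def2-SVP to ωB97X-D/def2-SVP//B3LYP-D3(BJ)/def2-SVP raises the barrier, counted from the separated molecules, by 3.1 kcal/mol.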